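Start with what sits on the reacting atoms in `CC(C)/[CH:2]=[S+:4]/[O-:1].C/[CH:8]=[CH:6]/C(F)(F)F>>CC(C)[C@H:2]1[S:4][O:1][C@@H:8](C)[C@@H:6]1C(F)(F)F`. In the partner on the left, C2 carries one hydrogen and an isopropyl group. It is double-bonded to S4, and S4 is bonded to O1; as drawn, S4 bears a formal plus charge and O1 a formal minus charge. In the other partner, C6 and C8 are the two ends of a carbon-carbon double bond. C8 carries a methyl group and one hydrogen, and C6 carries a trifluoromethyl group and one hydrogen.

What joins what? Look at the product: C2 is bonded to C6, and O1 is bonded to C8. Now walk around the drawn product from C2 to S4, on to O1, C8 and C6, and back to C2. You have gone around a ring of five atoms, with sulfur and oxygen as neighbours.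

Which group ends up where? The isopropyl group stays on C2 and the trifluoromethyl group stays on C6, so the carbons bearing these two groups are now neighbours in the ring. The methyl group stays on C8, and C8 is now bonded to oxygen.

How many bonds form? Two, C2-C6 and O1-C8, and they form in the same step. And what happens to the two double bonds of the partners? C2-S4 drops to a single bond, and C6-C8 drops to a single bond. The formal charges on S4 and O1 are gone from the product as drawn.

What does the saddle point look like? The reacting atoms form a ring of five atoms there, and the transition state is endo. So how high is the barrier to this step?

Energies are electronic, at B3LYP-D3(BJ)/def2-SVP; the barrier is counted from the complex of the two partners; each number in a solvent rests on single points at the gas-phase geometries and is set against the gas phase; 0.5 kcal/mol or less counts as about the same. The calculation gives a barrier of 16.1 kcal/mol in the gas phase. For acetonitrile, the conductor-like model raises the barrier by 0.1 kcal/mol; SMD lowers it by 0.1 kcal/mol: both count as about the same as in the gas phase. For toluene, the conductor-like model raises the barrier by 0.1 kcal/mol; SMD raises it by 0.1 kcal/mol: both count as about the same as in the gas phase. Between the two solvents in the conductor-like model the barrier differs by 0.0 kcal/mol, which counts as about the same. Charges are IAO charges. The labelled atoms are O1 and S4 of the sulfur-oxygen unit, C2 bonded to S4, and C6 and C8 of the carbon-carbon double bond; at them C2-C6 and O1-C8 form, and C2-S4 and C6-C8 each drop to a single bond. Signs aside, the labelled atoms bear 0.45 e less charge at the transition state than at the reactant end of the path. In every 100 steps computed alike whose labelled atoms bear over 0.10 e less charge, signs aside, at the transition state, acetonitrile in the conductor-like model lowers the barrier in 31, raises it in 34 and leaves it about the same in 35: this step belongs to the 35 with about the same barrier; in SMD acetonitrile leaves this step's barrier about the same. Endo and exo go by the alkene's methyl group here, and not by its trifluoromethyl group. A basis as small as def2-SVP describes oxidised sulfur poorly. With the geometries unchanged, a better level, ωB97M-V/def2-TZVP, gives this step a gas-phase barrier of 23.6 kcal/mol.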